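`C1CC12[CH:7]=[CH:5][CH:6]=[CH:8]2.C1CC1[CH:4]=[S:1]`

What has to happen for the bonds C7-C4 and C8-S1 to be made in `C1CC12[CH:7]=[CH:5][CH:6]=[CH:8]2.C1CC1[CH:4]=[S:1]>>C1CC1[C@H:4]1[C@H:7]2C3(CC3)[C@H:8]([CH:6]=[CH:5]2)[S:1]1`, and how high is the barrier?

As drawn, from left to right, this step is a hetero-Diels-Alder reaction of a diene with a thiocarbonyl compound.

Let us start with the two molecules. The diene `[CH:5]1=[CH:7]C2([CH:8]=[CH:6]1)CC2` is a five-membered carbon ring with two double bonds, C7-C5 and C6-C8, joined by the single bond C5-C6. The fifth ring atom lies between C7 and C8 and is a spiro carbon, shared with a cyclopropane ring. C7 and C8, the two ends of the diene, each carry one hydrogen. Its partner `[S:1]=[CH:4]C1CC1` has a double bond between C4 and S1, and C4 also carries one hydrogen and a cyclopropyl group.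

Two bonds form: C7 joins C4, and C8 joins S1. C4-S1 drops to a single bond. C7-C5 and C6-C8 each drop to a single bond, and C5-C6 rises to a double bond.

The product is a bridged bicycle with C7 and C8 as bridgeheads, linked by the spiro carbon, by C5 and C6, and by C4 and S1. C4 now bears the cyclopropyl group, a hydrogen, S1 and C7.

B3LYP-D3(BJ)/def2-SVP, gas phase, for energies, geometries and harmonic frequencies alike; in this class two molecules meet at the saddle point, and both barriers count from the separated molecules. The energy that vibrations keep at absolute zero, the zero-point energy, differs between starting point and saddle point: that difference is added to the electronic barrier. This step's correction, +1.4 kcal/mol, is the barrier with zero-point energy, 6.4 kcal/mol, less the electronic barrier, 5.0 kcal/mol. Four in five corrections among 148 counted steps of this class fall between +0.9 kcal/mol and +1.8 kcal/mol; the median is +1.4 kcal/mol; the step told here lies inside that range. A margin of 0.5 kcal/mol around the electronic barrier plus 1.4 kcal/mol took in at least four in five of these steps: keep it for a further step. For this step the sum is 6.4 kcal/mol, the computed barrier 6.4 kcal/mol: a gap of 0.0 kcal/mol, inside the margin. The path computed for this step runs through the exo saddle point, though the endo one is lower in energy.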